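`O=C(C(F)(F)F)[C:1]#[C:2][CH2:9][O:5][CH:8]=[CH2:4]`

On C1 of the alkyne sits a ketone carbonyl that carries a trifluoromethyl group, and C2, the other alkyne carbon, is joined to the methylene carbon C9. C9 bears the ether oxygen O5, and O5 carries a vinyl group: C8 bears one hydrogen, and C4 is the methylene end. The reaction as drawn is `O=C(C(F)(F)F)[C:1]#[C:2][CH2:9][O:5][CH:8]=[CH2:4]>>O=C(C(F)(F)F)[C:1]([CH2:4][CH:8]=[O:5])=[C:2]=[CH2:9]`. The step drawn here, read from left to right, is a propargyl Claisen-type [3,3]-sigmatropic rearrangement to an allene. The reactant is a propargyl vinyl ether with a ketone on the far alkyne carbon. Six atoms take part, in the chain C1, C2, C9, O5, C8, C4, which runs from the alkyne carbon bearing the ketone to the methylene end of the vinyl group. The two ends of that chain must bond: C4-C1 forms, a new carbon-carbon bond. At the other end of the change, O5-C9 breaks, and the oxygen parts from the propargyl methylene carbon. Four further bonds change order. C8-O5 rises to a double bond, and C9-C2 rises to a double bond. C4-C8 drops to a single bond, and C2-C1 drops to a double bond. At the saddle point the reacting atoms form a ring of six atoms. The ketone carbonyl and its trifluoromethyl group stay on C1 and have no bond on the list of changes. New in the product `[CH2:9]=[C:2]=[C:1]([CH2:4][CH:8]=[O:5])C(=O)C(F)(F)F` are an aldehyde at C8 and an allene running from C1 through C2 to the terminal methylene C9, while C1 now also bears the methylene C4.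
The geometries come from B3LYP-D3(BJ)/def2-SVP; the barriers, electronic energies in the gas phase, count from the reactant at its lowest located minimum. This step's barrier reads 27.9 kcal/mol at M06-2X/def2-TZVP and 26.6 kcal/mol at ωB97M-V/def2-TZVP, a move by -1.3 kcal/mol. That move has a median of -1.2 kcal/mol in its class (112 steps computed alike) and runs from -1.8 kcal/mol to -0.9 kcal/mol in eight of ten: this step lies inside that span. The barrier at M06-2X/def2-TZVP with the class's median added came within 0.6 kcal/mol of the barrier at ωB97M-V/def2-TZVP in eight of ten or more of these steps: allow for as much on a next step of the class. For this step too the sum came within the allowance: 26.7 kcal/mol, 0.1 kcal/mol from its barrier at ωB97M-V/def2-TZVP.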